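What happens to the barrier of this cycloaddition if the trifluoromethyl group on the alkyne is swapped for a methyl group?

Let us begin with the drawing and take it slowly. The trifluoromethyl member is the reaction `O=c1o[c:2](C(F)(F)F)[cH:6][cH:7][cH:1]1.FC(F)(F)[C:5]#[CH:8]>>O=C1O[C@@:2]2(C(F)(F)F)[CH:6]=[CH:7][C@@H:1]1[CH:8]=[C:5]2C(F)(F)F`. Look first at the ring, `O=c1[cH:1][cH:7][cH:6][c:2](C(F)(F)F)o1`. Its carbon C2 carries a trifluoromethyl group and stands next to the ring oxygen. At the other end of the reacting carbons, C1 carries a hydrogen and stands next to the carbonyl carbon. Between them lie C6 and C7. On the alkyne, C8 carries a hydrogen and C5 carries the group that varies. Two bonds form: C1-C8 and C2-C5. In the product the lactone bridges C1 and C2, and the drawn double bonds stand at C7-C6 and C8-C5. The methyl member has the same ring and takes `[CH:8]#[C:5]C` as its alkyne, with a methyl group on C5. The change therefore sits directly on a reacting atom, and that atom is joined in the product to the carbon bearing the fixed trifluoromethyl group.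

Now think about what the structures alone suggested. The forecaster reasoned that the ring would act as a diene through C1, C6, C7 and C2. It reasoned that the lactone carbonyl and the trifluoromethyl group on C2 would pull the frontier orbitals of that diene low. Such a diene would pair best with an electron-rich partner. A methyl group on the alkyne should raise the partner's filled orbital and strengthen that interaction, while a trifluoromethyl group should lower that orbital and weaken it. The forecaster argued that two fluorinated groups would have to come close at the forming C2-C5 bond, whereas a methyl group would be smaller. The forecaster concluded that the methyl member would have the lower barrier by a definite margin.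

The level is ωB97M-V/def2-TZVP//B3LYP-D3(BJ)/def2-SVP in the gas phase and the energies are given in electronic energy, unless something else is named; a barrier is counted from the separated molecules. The blind forecast that the methyl member would have the lower barrier does not hold: the barrier in electronic energy above the separated molecules at ωB97M-V/def2-TZVP//B3LYP-D3(BJ)/def2-SVP in the gas phase for the methyl member, 24.5 kcal/mol, is higher than that for the trifluoromethyl member, 23.0 kcal/mol. On the size of the gap, the blind forecast of 3.0 kcal/mol for the gap by which the methyl member would lie below the other, both barriers taken in electronic energy above the separated molecules at ωB97M-V/def2-TZVP//B3LYP-D3(BJ)/def2-SVP in the gas phase, came out 4.5 kcal/mol too large. Going from the trifluoromethyl member to the methyl member, the barrier in electronic energy above the separated molecules at ωB97M-V/def2-TZVP//B3LYP-D3(BJ)/def2-SVP in the gas phase of the methyl member lies 1.5 kcal/mol above that of the trifluoromethyl member.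

Next, look at the two transition states. The bond orders are of Wiberg's kind, in the IAO basis, at B3LYP-D3(BJ)/def2-SVP. The bond at the changed carbon is C2-C5, and the other new bond is C1-C8. For these two bonds and for how evenly they form, the two members are about the same in the mean share of their change in bond order that the two forming bonds have made, the share of its change in bond order that C1-C8 has made, the share of its change in bond order that C2-C5 has made and the synchronicity, all at the transition state. Along the path, the transition state is early in both members.

Now go to the end of the step, where the bicyclic products stand. There, the reaction energy in electronic energy between the separate, relaxed molecules of the two sides at ωB97M-V/def2-TZVP//B3LYP-D3(BJ)/def2-SVP in the gas phase for the methyl member, -40.1 kcal/mol, is higher than that for the trifluoromethyl member, -43.3 kcal/mol.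

One more comparison remains, on the level used for the geometries: the barrier in electronic energy above the separated molecules at B3LYP-D3(BJ)/def2-SVP in the gas phase for the methyl member, 19.3 kcal/mol, is higher than that for the trifluoromethyl member, 18.0 kcal/mol.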